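Student: How much does the barrier of this step depend on the level of theory?

Tutor: Start with the ring of atoms in which the bonds change, and read it off the reaction as drawn: `Cl[C:5]([CH:8]=[CH2:7])=[CH2:1].C[CH:3]=[S:2]>>C[C@@H:3]1[CH2:7][CH:8]=[C:5](Cl)[CH2:1][S:2]1`. The step drawn here, read from left to right, is a hetero-Diels-Alder reaction of a diene with a thiocarbonyl compound. On the left stand a chain of four carbons, C1, C5, C8 and C7, with chlorine on C5, and a thiocarbonyl compound whose C3 carries a methyl group. C7-C3 forms, and C1-S2 forms in the same step. C3-S2 drops to a single bond, C5-C1 drops to a single bond, C7-C8 drops to a single bond, and C8-C5 rises to a double bond. At the saddle point the reacting atoms form a ring of six atoms, and the shape is endo, with methyl as the reference group.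

The saddle point and the minima on both sides were optimised at B3LYP-D3(BJ)/def2-SVP, the geometry's own level. Every other level here is a single point on those geometries. Two questions are open. How high is the barrier at each level? And how far does each value lie from the one at the geometry's own level?

The setting, unless another is named: electronic energy, B3LYP-D3(BJ)/def2-SVP, the gas phase, with a barrier measured from the separated molecules. The calculation finds a barrier that comes to 5.4 kcal/mol above the separated molecules, in electronic energy at B3LYP-D3(BJ)/def2-SVP in the gas phase. The step as a whole comes out at a reaction energy of -42.3 kcal/mol between the separate, relaxed molecules of the two sides, in electronic energy at B3LYP-D3(BJ)/def2-SVP in the gas phase.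

Now keep those geometries and take B3LYP-D3(BJ)/6-31G(d). On those geometries the barrier question is answered by a barrier that comes to 4.9 kcal/mol above the separated molecules, in electronic energy at B3LYP-D3(BJ)/6-31G(d)//B3LYP-D3(BJ)/def2-SVP in the gas phase. For the whole step the same geometries yield a reaction energy of -42.6 kcal/mol between the separate, relaxed molecules of the two sides, in electronic energy at B3LYP-D3(BJ)/6-31G(d)//B3LYP-D3(BJ)/def2-SVP in the gas phase. What is the shift? From B3LYP-D3(BJ)/def2-SVP to B3LYP-D3(BJ)/6-31G(d)//B3LYP-D3(BJ)/def2-SVP the barrier, counted from the separated molecules, moves by 0.5 kcal/mol: the two values count as about the same; both barriers are in electronic energy in the gas phase.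

The same geometries then go to B3LYP-D3(BJ)/def2-TZVP. On the same geometries the result is a barrier that comes to 7.9 kcal/mol above the separated molecules, in electronic energy at B3LYP-D3(BJ)/def2-TZVP//B3LYP-D3(BJ)/def2-SVP in the gas phase. The whole step stands at a reaction energy of -37.6 kcal/mol between the separate, relaxed molecules of the two sides, in electronic energy at B3LYP-D3(BJ)/def2-TZVP//B3LYP-D3(BJ)/def2-SVP in the gas phase. And the shift for this basis set? From B3LYP-D3(BJ)/def2-SVP to B3LYP-D3(BJ)/def2-TZVP//B3LYP-D3(BJ)/def2-SVP the barrier, counted from the separated molecules, rises by 2.5 kcal/mol; both barriers are in electronic energy in the gas phase.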